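To get from left to right in `O=[C:7](O)[O:4][C:2]1(O)C[NH:5]1>>O=[C:7](O)[NH:5]C[C:2](O)=[O:4]`, you have to make N5-C7 and break C7-O4 and N5-C2. A carbon-nitrogen bond forms, a carbon-nitrogen bond breaks, a carbon-oxygen bond breaks and a carbon-oxygen single bond becomes a double bond: this step and the other members of its class, steps that start from one molecule, taken from two public data sets and computed anew, share this pattern of bonds. Of a structure only the changing bonds, and which of them have an atom in common, decide on membership; 10 non-hydrogen atoms is the largest member's size. What are you looking at on the left? A three-membered ring made of C2, a methylene carbon and N5, with one hydrogen on N5. What sits at C2? Four neighbours: N5, the methylene carbon, O4 and the oxygen of a hydroxy group. And beyond O4? That oxygen links C2 to C7, and C7 bears a carbonyl oxygen and a hydroxy group, a carbonic acid monoester on the ring carbon. Now the right side, and what is new in it. The three-membered ring is gone and the product is an open chain. C2-O4 rises to a double bond, and C2, still bearing its hydroxy group, is now the carbon of a carboxylic acid group. N5 stands between the methylene carbon and C7, and C7 now heads a carbamic acid group. Which atoms take part in the change? N5, C7, O4 and C2 are the reacting atoms, and at the saddle point they form a ring of four atoms. Electronic energies in the gas phase, barriers from the minimum at the reactant end of the path; both levels on geometries from B3LYP-D3(BJ)/def2-SVP. -0.6 kcal/mol: by so much this step's barrier moves from B3LYP/def2-SVP, 33.7 kcal/mol, to B3LYP-D3(BJ)/def2-SVP, 33.1 kcal/mol. Of its class 128 steps are computed alike: for them that move has a median of -0.9 kcal/mol, and eight of ten lie between -2.0 kcal/mol and -0.4 kcal/mol: this step lies inside that span. A median move of -0.9 kcal/mol is less than the scatter around it: the allowance counts for more than the median; the barrier at B3LYP-D3(BJ)/def2-SVP of a next step computed alike is estimated by its barrier at B3LYP/def2-SVP with the class's median added, give or take 1.1 kcal/mol: the sum lay that near in eight of ten or more of the steps counted. Taken as it is, this step's barrier at B3LYP/def2-SVP misses the one at B3LYP-D3(BJ)/def2-SVP by 0.6 kcal/mol; the class's median added gives a sum of 32.8 kcal/mol, 0.3 kcal/mol away: within the allowance. The 128 steps counted include this step.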